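Put this reaction in front of you: `C[C@@H:7]([OH:8])[C@@H:5]1O[CH2:9]1>>C[C@@H:7]1[CH2:9]O[C@H:5]1[OH:8]`. The forecaster thought that C5 and C7 would simply trade groups, with the ring methylene C9 moving from C5 to C7 and O8 moving from C7 to C5.

What can you read off the drawing yourself? On the left, C5 and C9 share a three-membered ring with the unlabelled oxygen, and C7 carries the methyl group and O8 as a hydroxyl group. On the right, a four-membered ring holds C5, C7, C9 and that same oxygen, and O8 now stands on C5 as a hydroxyl group. Count the changes: C7-C9 and O8-C5 form, while C5-C9 and C7-O8 break. The reacting atoms make a ring of four atoms at the transition state.

How costly should that exchange be? The forecaster reasoned that both migrating groups would have to be partly bonded at once, and that such an exchange would be disfavored by symmetry. The forecaster judged that neither group would leave well as a neutral fragment. It reasoned that the methyl group and the hydrogens on these carbons would give weak support to the partial charges on the loosening carbon-oxygen and carbon-carbon bonds. It assumed that the hydroxyl proton would stay on O8, and that no relay would ease the cost. The forecaster inferred a figure for the barrier from these costs alone.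

What should the transition state look like? The forecaster pictured C9 midway between C5 and C7, with its two partial bonds stretched to the same length. The forecaster reasoned that an exchange of groups would keep the pattern of bonding much the same, so the transition state should stand midway along the path, neither early nor late.

Now you can open the calculation. For the energies in this case, unless something else is named, an energy here is an electronic energy at ωB97M-V/def2-TZVP on geometries from B3LYP-D3(BJ)/def2-SVP in the gas phase, and a barrier is counted from the minimum at the reactant end of the path.

So how high is the climb? The calculation gives a 99.6 kcal/mol barrier in electronic energy above the minimum at the reactant end of the path at ωB97M-V/def2-TZVP//B3LYP-D3(BJ)/def2-SVP in the gas phase. The blind forecast of 52.0 kcal/mol for the barrier in electronic energy above the minimum at the reactant end of the path at ωB97M-V/def2-TZVP//B3LYP-D3(BJ)/def2-SVP in the gas phase came out 47.6 kcal/mol too low. The step as a whole comes with a -8.7 kcal/mol reaction energy in electronic energy between the minima at the two ends of the path at ωB97M-V/def2-TZVP//B3LYP-D3(BJ)/def2-SVP in the gas phase.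

Now go to the geometry, and take the bond that C9 gives up. The reactant minimum has C5-C9 at 1.47 Å at the reactant end of the path, and the optimised saddle point has C5-C9 at 1.86 Å at the transition state. The forecast of 2.05 Å for C5-C9 came out 0.19 Å too long. What about the other contact of C9? The saddle point has C7-C9 at 2.37 Å. The forecast of 2.05 Å for C7-C9 came out 0.32 Å too short.

Turn now to the oxygen that migrates. The reactant minimum has C7-O8 at 1.42 Å at the reactant end of the path, and the saddle point has C7-O8 at 2.08 Å at the transition state. Its contact to the other carbon stands at the saddle point as O8-C5 at 1.88 Å. On the far side of the saddle point, the product minimum has C7-C9 at 1.54 Å at the product end of the path and O8-C5 at 1.38 Å.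

Lengths alone make comparison awkward, so how far has each bond come? In what you read next, by bond order is meant the Wiberg bond order in the IAO basis, by charge the IAO charge, at B3LYP-D3(BJ)/def2-SVP. Look at the raw values: the bond order of C5-C9 at the transition state, 0.35, and that of C7-O8, 0.33, are about the same, and the bond order of O8-C5 at the transition state, 0.38, is larger than that of C7-C9, 0.29. Now take the two bonds that break: C5-C9 stands at 66% of its change in bond order at the transition state, and C7-O8 stands at 69% of its change in bond order. For the two that form, C7-C9 stands at 29% of its change in bond order, and O8-C5 stands at 35% of its change in bond order.

How many stages are there? The path runs in one stage. As for the sequence inside that path, along the path C7-O8 changes before C7-C9, and along the path C7-O8 changes before O8-C5.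

Finally, put the four bonds on one scale. The four forming and breaking bonds have made 50% of their change in bond order on average at the transition state. The blind forecast that the transition state would be central holds: the transition state is central.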